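`O=C1CC[N+:5](=[CH2:2])[N-:6]1.CCC[CH:8]=[CH2:9]>>CCC[C@H:8]1[CH2:2][N:5]2CCC(=O)[N:6]2[CH2:9]1`

`O=C1CC[N+:5](=[CH2:2])[N-:6]1.CN(C)C(=O)[CH:8]=[CH2:9]>>CN(C)C(=O)[C@@H:8]1[CH2:2][N:5]2CCC(=O)[N:6]2[CH2:9]1`

One class holds both reactions shown: taken from left to right as drawn, either one is a 1,3-dipolar cycloaddition of an azomethine imine to an alkene.

A single group separates the two reactions: C8 bears propyl in the propyl member and dimethylcarbamoyl in the dimethylcarbamoyl member. On the left-hand side of each stands the same azomethine imine, a five-membered ring in which N5 carries a positive formal charge and the exocyclic methylene C2 through a double bond, while N6 carries a negative formal charge and is bonded to the ring's carbonyl carbon. Its partner is the alkene, in which C8 is doubly bonded to the terminal methylene C9. On the right-hand side of each stands one bicyclic molecule, two five-membered rings that share N5 and N6. The new ring holds C2, C8, C9, N6 and N5. Two bonds form, C2-C8 and N6-C9. C2-N5 drops to a single bond, C8-C9 drops to a single bond, and the formal charges on N5 and N6 are gone. The varied group sits directly on C8, an atom whose bonds change: an alkene carbon on the left-hand side, a ring carbon on the right-hand side. The atom attached to C8 is a carbonyl carbon in the dimethylcarbamoyl member and a methylene carbon in the propyl member.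

The same structures, those optimised in the gas phase, are used in both media; one definition serves both members: right-hand side less left-hand side, taken between the separate, relaxed molecules of the two sides; the level B3LYP-D3(BJ)/def2-SVP and electronic energy are common to the four reaction energies; which member has the lower, that is the more negative, reaction energy is said only for differences above 1.0 kcal/mol.

The propyl member has a reaction energy of -42.9 kcal/mol in the gas phase, the dimethylcarbamoyl member one of -42.5 kcal/mol; the two differ by 0.4 kcal/mol: too close to call.

For the reaction energy in a conductor-like polarizable continuum model of acetonitrile the calculation returns -36.8 kcal/mol for the propyl member and -35.7 kcal/mol for the dimethylcarbamoyl member; the two differ by 1.1 kcal/mol, with the propyl member the lower.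

On paper, the dimethylcarbamoyl member's reaction forwards and the propyl member's backwards add up to an exchange, whose energy is the dimethylcarbamoyl member's reaction energy less the propyl member's.

As the medium changes, the propyl member's reaction energy shifts by +6.1 kcal/mol, the dimethylcarbamoyl member's by +6.8 kcal/mol; the difference reads +0.4 kcal/mol in the gas phase and +1.1 kcal/mol in the conductor-like model of acetonitrile and so changes by 0.7 kcal/mol.

For 288 counted pairs from 303 reactions of the class, by size, reaction energies shift by 5.5 kcal/mol in the median and differences change by 0.8 kcal/mol; eight in ten differences change by no more than 1.6 kcal/mol; 200 pairs can be ranked in the gas phase, and in the conductor-like model of acetonitrile the ranking is unchanged in 165, reversed in 3 and lost, as too close, in 32; this pair was itself counted for the class.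

Looking ahead to the next pair of this class, the difference in the gas phase serves as the estimate in the conductor-like model of acetonitrile, to within 1.6 kcal/mol eight times out of ten; in 165 of the 200 ranked pairs the lower member stays the same; for a single reaction energy the median shift is 5.5 kcal/mol: at least twice a difference's 0.8 kcal/mol; the 1.6 kcal/mol reflects how the differences scatter, not how accurate the continuum model is.

In this pair the difference changes by 0.7 kcal/mol, within the rule's 1.6 kcal/mol; the call is too close in the gas phase; in the conductor-like model of acetonitrile the lower reaction energy belongs to the propyl member.

How often such an estimate holds was counted on some computed cases of the class; for further cases it may hold less often.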